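`C[c:6]1[n:7][n:1][cH:11][n:9][n:5]1.CC[C:3]#[C:2]C>>CC[C:3]1=[C:2](C)[C@@:6]2(C)[N:7]=[N:1][C@@H:11]1[N:9]=[N:5]2`

`C[c:6]1[n:7][n:1][cH:11][n:9][n:5]1.CO[C:3]#[C:2]C>>CO[C:3]1=[C:2](C)[C@:6]2(C)[N:7]=[N:1][C@H:11]1[N:9]=[N:5]2`

Read from left to right, both reactions drawn here are of one class: each is a Diels-Alder reaction of an azine with an alkyne.

The ethyl member carries an ethyl group on C3 of the alkyne where the methoxy member carries a methoxy group, bound through its oxygen atom; this is the single change between the two structures. C3 is itself a reacting atom, and the changed group stands directly on a carbon that gains a bond. The azine is the same molecule in both members: a six-membered ring running C6, N7, N1, C11, N9, N5, with four nitrogen atoms and two carbon atoms. C6 bears a methyl group and C11 a hydrogen atom. The other alkyne carbon, C2, bears a methyl group in both members. Two bonds form, C6-C2 and C11-C3, and no bond breaks as drawn. C2-C3 is triple in the alkyne and double in the product. C6-N5, C6-N7, N9-C11 and N1-C11 each drop to a single bond, while N5-N9 and N7-N1 each rise to a double bond. Each product is a bridged bicycle with C6 and C11 as bridgeheads, joined by three bridges of two atoms each: N7-N1, N5-N9 and C2-C3.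

The two barriers have the same kind of zero: the separated molecules; every barrier below is an electronic energy in the gas phase; both levels use one set of geometries, optimised at B3LYP-D3(BJ)/def2-SVP; a gap is called only where it is larger than 1.0 kcal/mol. The ethyl member comes to a barrier of 19.0 kcal/mol at M06-2X/def2-TZVP, the methoxy member to one of 20.1 kcal/mol; between the two lies a gap of 1.1 kcal/mol, the ethyl member being the lower. At ωB97M-V/def2-TZVP one finds a barrier of 18.8 kcal/mol for the ethyl member and of 19.6 kcal/mol for the methoxy member; at 0.8 kcal/mol apart the two are too close to call. The ethyl member's barrier moves by -0.2 kcal/mol from M06-2X/def2-TZVP to ωB97M-V/def2-TZVP, the methoxy member's by -0.5 kcal/mol; with its sign, as the methoxy member's barrier less the ethyl member's, the gap reads +1.1 kcal/mol and then +0.8 kcal/mol: a move of 0.3 kcal/mol. Among 150 counted pairs that 119 reactions of the class form, the median size of a barrier's move is 0.3 kcal/mol, that of a gap's move 0.4 kcal/mol; 0.7 kcal/mol or less is the move of eight gaps in ten; where the gap is called at M06-2X/def2-TZVP, in 62 pairs, the order holds at ωB97M-V/def2-TZVP in 49, turns in none and is too close to call in 13; the class's count takes in this pair too. For a further pair of this class, the gap at M06-2X/def2-TZVP stands for the gap at ωB97M-V/def2-TZVP, give or take 0.7 kcal/mol in eight cases of ten; a barrier by itself moves by 0.3 kcal/mol in the median, no further than a gap (0.4 kcal/mol); these numbers are on the change of level alone, not on how true either level is. Worked on this pair: a move of 0.3 kcal/mol, within the allowance of 0.7 kcal/mol; the ethyl member has the lower barrier at M06-2X/def2-TZVP; at ωB97M-V/def2-TZVP the two are too close to call.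

How often such an estimate holds was counted on some computed cases of the class; for further cases it may hold less often.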